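When these two molecules join into a ring, which of the two possible orientations has the lower barrier?

Good question, and we can begin with no numbers at all, just by reading the drawings. Take the dipole first, `Cl[C:7]#[N+:3][N-:8]c1ccccc1`. It is a chain of three atoms, C7, N3 and N8, with a chlorine on C7 and a phenyl ring on N8. The middle atom N3 carries the formal positive charge, and N8 carries the formal negative one. Now take the alkene, `CC(=O)[C:2](C)=[CH2:6]`. Its C2 holds an acetyl group and a methyl group, while C6 is a bare methylene end.

Each end of the dipole must find one end of the alkene, and there are two ways to arrange that. One is `Cl[C:7]#[N+:3][N-:8]c1ccccc1.CC(=O)[C:2](C)=[CH2:6]>>CC(=O)[C@:2]1(C)[N:8](c2ccccc2)[N:3]=[C:7](Cl)[CH2:6]1`, the substituted carbon at nitrogen path, with C7-C6 and N8-C2 as the new bonds. The other is `Cl[C:7]#[N+:3][N-:8]c1ccccc1.CC(=O)[C:2](C)=[CH2:6]>>CC(=O)[C@:2]1(C)[C:7](Cl)=[N:3][N:8](c2ccccc2)[CH2:6]1`, the substituted carbon at carbon path, with C7-C2 and N8-C6 as the new bonds. Each product holds a ring of five atoms, and in each the double bond between C2 and C6 drops to a single bond and the triple bond between C7 and N3 drops to a double bond.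

What could one say from the structures alone? The forecaster reasoned that the carbonyl group would make the filled orbital of the dipole and the empty orbital of the alkene the main pair. It expected the filled orbital to be concentrated on C7. It expected the empty orbital to be largest on C6. The forecaster reasoned that matching these large coefficients would pair C7 with C6 and N8 with C2. The forecaster expected that the substituted carbon at nitrogen path would have the lower barrier, and it also guessed a size for the gap between the two barriers.

Energies are given in electronic energy at ωB97M-V/def2-TZVP//B3LYP-D3(BJ)/def2-SVP in the gas phase and a barrier is counted from the separated molecules, unless something else is named. On the question of the two barriers, the blind forecast that the substituted carbon at nitrogen path would have the lower barrier holds: the barrier in electronic energy above the separated molecules at ωB97M-V/def2-TZVP//B3LYP-D3(BJ)/def2-SVP in the gas phase on the substituted carbon at nitrogen path, -2.7 kcal/mol, is lower than that on the substituted carbon at carbon path, 1.0 kcal/mol. For the size of the separation, the blind forecast of 2.5 kcal/mol for the gap by which the substituted carbon at nitrogen path would lie below the other, both barriers taken in electronic energy above the separated molecules at ωB97M-V/def2-TZVP//B3LYP-D3(BJ)/def2-SVP in the gas phase, came out 1.2 kcal/mol too small, which counts as a hit. The substituted carbon at nitrogen path is favoured over the substituted carbon at carbon path, of the paths computed. Set side by side, the barrier in electronic energy above the separated molecules at ωB97M-V/def2-TZVP//B3LYP-D3(BJ)/def2-SVP in the gas phase of the substituted carbon at nitrogen path lies 3.7 kcal/mol below that of the substituted carbon at carbon path.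

Now let us look inside the two saddle points. The bond orders are of Wiberg's kind, in the IAO basis and the charges are IAO charges, at B3LYP-D3(BJ)/def2-SVP. The transition state is early in both paths. How far have the new bonds come? Here the mean share of their change in bond order that the two forming bonds have made at the transition state of the substituted carbon at nitrogen path, 12%, is smaller than that at the transition state of the substituted carbon at carbon path, 18%.

Do the two new bonds of a path keep pace with each other? The synchronicity at the transition state of the substituted carbon at carbon path, 0.94, is larger than that at the transition state of the substituted carbon at nitrogen path, 0.65. On the second path, N8-C6 and C7-C2 are about equally far along at the transition state of the substituted carbon at carbon path.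

What about the charges on the reacting atoms? On the dipole ends, the two paths are about the same in the charge on C7 and the charge on N8, all at the transition state. At the alkene carbons, the calculation has C6 with a charge of -0.27 e at the transition state of the substituted carbon at nitrogen path and C2 with a charge of -0.02 e. Beside these stand C6 with a charge of -0.26 e at the transition state of the substituted carbon at carbon path and C2 with a charge of -0.03 e.

Beyond the saddle points lie the two rings. The ring `CC(=O)[C@@]1(C)CC(Cl)=NN1c1ccccc1` comes with a reaction energy of -74.9 kcal/mol in electronic energy between the separate, relaxed molecules of the two sides at ωB97M-V/def2-TZVP//B3LYP-D3(BJ)/def2-SVP in the gas phase on the substituted carbon at nitrogen path. The ring `CC(=O)[C@@]1(C)CN(c2ccccc2)N=C1Cl` comes with a reaction energy of -73.9 kcal/mol in electronic energy between the separate, relaxed molecules of the two sides at ωB97M-V/def2-TZVP//B3LYP-D3(BJ)/def2-SVP in the gas phase on the substituted carbon at carbon path.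

Finally, for a second pair of barriers, the barrier in electronic energy above the separated molecules at B3LYP-D3(BJ)/def2-SVP in the gas phase on the substituted carbon at carbon path, -3.3 kcal/mol, is higher than that on the substituted carbon at nitrogen path, -7.7 kcal/mol.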